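The reaction as drawn, `CC(C)(C)[CH:1]=[N+:9]=[N-:5].FC(F)[C:2]#[CH:8]>>CC(C)(C)[C@H:1]1[N:9]=[N:5][C:2](C(F)F)=[CH:8]1`, has a tert-butyl group and one hydrogen on C1 of the diazo compound, and a difluoromethyl group on C2 of the alkyne, whose other triple-bonded carbon, C8, bears one hydrogen. The step drawn here, read from left to right, is a 1,3-dipolar cycloaddition of a diazo compound to an alkyne. The left side holds two separate molecules. In the diazo compound, C1 is the carbon end of a chain of C1, N9 and N5, with a formal positive charge on the central N9 and a formal negative charge on the terminal N5. The alkyne is terminal, with the triple bond C8-C2. The right side holds one molecule, a five-membered ring of C1, N9, N5, C2 and C8. Two bonds are new there: C1-C8 links the carbon end of the diazo unit to the terminal alkyne carbon, and N5-C2 links the terminal nitrogen to the alkyne carbon with the difluoromethyl group. No pair of atoms bonded on the left stands apart on the right. C1-N9 drops to a single bond, and C8-C2 drops to a double bond, which lies inside the ring. The formal charges are gone from N9 and N5. C1 is now a ring carbon with four different neighbours, drawn with one defined configuration. Each reaction energy is taken between the separate, relaxed molecules of the two sides; the energies are electronic, in the gas phase; the two levels differ in how the energy is computed, not in the structures: the geometries are those of B3LYP-D3(BJ)/def2-SVP. This step's reaction energy is -54.4 kcal/mol at B3LYP/def2-SVP and -61.2 kcal/mol at B3LYP-D3(BJ)/def2-SVP: a shift of -6.8 kcal/mol. Within the class, over 479 counted steps, the median shift is -7.3 kcal/mol and eight of ten fall between -9.5 kcal/mol and -5.5 kcal/mol; this step is among those counted and lies inside that span. Given a further step of the class, take 7.3 kcal/mol off its reaction energy at B3LYP/def2-SVP to estimate the one at B3LYP-D3(BJ)/def2-SVP, give or take 2.2 kcal/mol, as far as that span reaches from the median; the margin is on the shift between the two levels alone, not on how accurate either level is. For this step the rule yields -54.4 kcal/mol less 7.3 kcal/mol, that is -61.7 kcal/mol; at B3LYP-D3(BJ)/def2-SVP the calculation gives -61.2 kcal/mol; the difference, 0.5 kcal/mol, is inside the margin.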